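The alkene `C/[CH:3]=[CH:2]\OC(F)(F)F` carries a methyl group on C3 and a trifluoromethoxy group on C2. An azide adds across its double bond and the product holds a ring of five atoms, as in the trimethylsilyl member: `C[Si](C)(C)[N:6]=[N+:5]=[N-:8].C/[CH:3]=[CH:2]\OC(F)(F)F>>C[Si](C)(C)[N:6]1[N:5]=[N:8][C@H:2](OC(F)(F)F)[C@@H:3]1C`. N6-C3 and N8-C2 form in this step. The one change sits on N6, an atom that gains a bond: it carries the trimethylsilyl group in one member and the 4-(trifluoromethyl)phenyl group in the other, whose azide is `[N-:8]=[N+:5]=[N:6]c1ccc(C(F)(F)F)cc1`. N5 stands between N6 and N8 and carries no group.

The forecaster reasoned that the oxygen on C2 would still make the alkene the electron-rich partner, and that the barrier would depend chiefly on how low the accepting orbital of the azide would lie. The forecaster reasoned that the aryl ring with its trifluoromethyl group would pull density out of the azide and make it a better acceptor. Silicon was thought to donate electron density and to leave N6 less willing to accept density from C3. The forecaster expected the silyl azide to have the higher barrier. The forecaster judged that the gap would be moderate, since both azides would react through the same orbital pattern.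

Unless the sentence names something else, read every energy as electronic energy at ωB97M-V/def2-TZVP on geometries from B3LYP-D3(BJ)/def2-SVP in the gas phase and every barrier as measured from the complex of the two partners. The blind forecast that the 4-(trifluoromethyl)phenyl member would have the lower barrier holds: the barrier in electronic energy above the complex of the two partners at ωB97M-V/def2-TZVP//B3LYP-D3(BJ)/def2-SVP in the gas phase for the trimethylsilyl member, 30.4 kcal/mol, is higher than that for the 4-(trifluoromethyl)phenyl member, 27.9 kcal/mol. As for the size of the gap, the blind forecast of 3.0 kcal/mol for the gap by which the 4-(trifluoromethyl)phenyl member would lie below the other, both barriers taken in electronic energy above the complex of the two partners at ωB97M-V/def2-TZVP//B3LYP-D3(BJ)/def2-SVP in the gas phase, came out 0.5 kcal/mol too large, which counts as a hit. Between the two members, the barrier in electronic energy above the complex of the two partners at ωB97M-V/def2-TZVP//B3LYP-D3(BJ)/def2-SVP in the gas phase of the 4-(trifluoromethyl)phenyl member lies 2.5 kcal/mol below that of the trimethylsilyl member.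

Next come the two transition states. The bond orders are of Wiberg's kind, in the IAO basis, at B3LYP-D3(BJ)/def2-SVP. The group sits on N6. The bond to ask about next is N6-C3: N6-C3 at the transition state of the 4-(trifluoromethyl)phenyl member, 2.18 Å, is longer than that bond at the transition state of the trimethylsilyl member, 2.11 Å. The partner bond is N8-C2, and the two members are about the same in the N8-C2 distance and the mean share of their change in bond order that the two forming bonds have made, all at the transition state. Within the trimethylsilyl member, N6-C3 at the transition state of the trimethylsilyl member, 2.11 Å, and N8-C2, 2.10 Å, are about the same, and N8-C2 and N6-C3 are about equally far along at the transition state of the trimethylsilyl member. Within the 4-(trifluoromethyl)phenyl member, N8-C2 at the transition state of the 4-(trifluoromethyl)phenyl member, 2.09 Å, is shorter than N6-C3, 2.18 Å. On how evenly the two bonds change, the synchronicity at the transition state of the 4-(trifluoromethyl)phenyl member, 0.92, is smaller than that at the transition state of the trimethylsilyl member, 0.99. On the position along the path, the transition state is early in both members. At the end of the step, the reaction energy in electronic energy between the minima at the two ends of the path at ωB97M-V/def2-TZVP//B3LYP-D3(BJ)/def2-SVP in the gas phase for the 4-(trifluoromethyl)phenyl member, -23.5 kcal/mol, is lower than that for the trimethylsilyl member, -19.2 kcal/mol.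

Does the N6-C3 distance at the transition state go along with the barrier in this pair?

In this pair the lower barrier in electronic energy above the complex of the two partners at ωB97M-V/def2-TZVP//B3LYP-D3(BJ)/def2-SVP in the gas phase goes with the longer N6-C3 distance at the transition state.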